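What do the structures show? In `C/[CH:2]=[CH:7]/[CH2:4][O:10][c:6]1cc[c:9](C#N)[cH:5][cH:8]1` the ether oxygen O10 joins the methylene carbon C4 to the ring carbon C6. C4 is attached to C7, which is drawn with a double bond to C2, and C2 carries a methyl group. In the ring, C8 sits next to C6, C5 comes next, and C9 bears the cyano group, across the ring from C6.

Which bonds must change to reach `C[C@@H:2]([CH:7]=[CH2:4])[C@H:8]1[C:6](=[O:10])C=C[C:9](C#N)=[CH:5]1`? C8-C2 forms and O10-C4 breaks. C6-O10 rises to a double bond, as does C4-C7, while C7-C2 drops to a single bond. C8 ends up with four single bonds, and both C8 and C2 become stereocentres. At the saddle point six of the labelled atoms form a ring, in a boat shape.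

How would one estimate the energies from this alone? The forecaster reasoned that swapping the carbon-oxygen single bond and an alkene double bond for a carbon-carbon single bond and a carbonyl group should pay. It thought that the ring's lost delocalisation would take back nearly all of that gain, so that the step should come out slightly negative. For the barrier, the forecaster argued that a boat should lie above the chair through eclipsing and poorer overlap. It expected the methyl group on C2 to add to that cost. The cyano group, in the forecaster's view, would push the barrier up a touch further.

How high is the barrier? A convention is needed before any energy: energies are given in electronic energy at ωB97M-V/def2-TZVP//B3LYP-D3(BJ)/def2-SVP in the gas phase, unless something else is named, and a barrier is counted from the reactant at its lowest located minimum. For this saddle point the calculation finds a barrier in electronic energy above the reactant at its lowest located minimum at ωB97M-V/def2-TZVP//B3LYP-D3(BJ)/def2-SVP in the gas phase that comes to 43.5 kcal/mol. The blind forecast of 38.0 kcal/mol for the barrier in electronic energy above the reactant at its lowest located minimum at ωB97M-V/def2-TZVP//B3LYP-D3(BJ)/def2-SVP in the gas phase lies 5.5 kcal/mol under the calculated value.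

Where does the product lie? The dienone comes out with a 13.7 kcal/mol reaction energy in electronic energy between the separate, relaxed molecules of the two sides at ωB97M-V/def2-TZVP//B3LYP-D3(BJ)/def2-SVP in the gas phase. On this quantity, the blind forecast of -3.0 kcal/mol for the reaction energy in electronic energy between the separate, relaxed molecules of the two sides at ωB97M-V/def2-TZVP//B3LYP-D3(BJ)/def2-SVP in the gas phase lies 16.7 kcal/mol under the calculated value.

What do other levels make of the same geometries? With the saddle point and the minima on both sides kept as optimised at B3LYP-D3(BJ)/def2-SVP, the barrier in electronic energy above the reactant at its lowest located minimum in the gas phase comes to 36.7 kcal/mol at B3LYP-D3(BJ)/def2-SVP, 40.7 kcal/mol at B3LYP/6-31G(d), 35.6 kcal/mol at B3LYP-D3(BJ)/6-31G(d), 41.0 kcal/mol at PBE0-D3(BJ)/def2-SVP and 43.5 kcal/mol at ωB97M-V/def2-TZVP. Taken one at a time, set against B3LYP-D3(BJ)/def2-SVP, B3LYP/6-31G(d)//B3LYP-D3(BJ)/def2-SVP raises the barrier, counted from the reactant at its lowest located minimum, by 4.0 kcal/mol, both in electronic energy in the gas phase. Keeping the dispersion term, set against B3LYP-D3(BJ)/def2-SVP, B3LYP-D3(BJ)/6-31G(d)//B3LYP-D3(BJ)/def2-SVP lowers the barrier, counted from the reactant at its lowest located minimum, by 1.1 kcal/mol, both in electronic energy in the gas phase. With the other functional, set against B3LYP-D3(BJ)/def2-SVP, PBE0-D3(BJ)/def2-SVP//B3LYP-D3(BJ)/def2-SVP raises the barrier, counted from the reactant at its lowest located minimum, by 4.3 kcal/mol, both in electronic energy in the gas phase.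

What does a surrounding medium do? Going from the gas phase to a conductor-like polarizable continuum model of toluene at B3LYP-D3(BJ)/def2-SVP, in electronic energy, lowers the barrier, counted from the reactant at its lowest located minimum, by 1.6 kcal/mol. Going from the gas phase to the SMD (solvation model based on density) continuum model of toluene at B3LYP-D3(BJ)/def2-SVP, in electronic energy, moves the barrier, counted from the reactant at its lowest located minimum, by 0.6 kcal/mol, which counts as about the same. For the second solvent, going from the gas phase to a conductor-like polarizable continuum model of acetonitrile at B3LYP-D3(BJ)/def2-SVP, in electronic energy, lowers the barrier, counted from the reactant at its lowest located minimum, by 3.1 kcal/mol. Going from the gas phase to the SMD (solvation model based on density) continuum model of acetonitrile at B3LYP-D3(BJ)/def2-SVP, in electronic energy, lowers the barrier, counted from the reactant at its lowest located minimum, by 2.2 kcal/mol.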